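Student: How high is the barrier of this ring contraction, and how does the number depend on the level at which it is evaluated?

Tutor: Let us begin with what the drawing shows. The reactant `[H]/N=[C:9]1/C[C:4](N)=[C:8](C)/[C:6]1=[N:5]/[H]` is a five-membered carbon ring. C9 carries an imine group outside the ring and is joined on one side to a methylene carbon, on the other side to C6. C6 carries the second imine group, whose nitrogen is N5. C8, next to C6, bears a methyl group, and C4 bears an amino group; C4 and C8 are drawn with a double bond between them. The methylene carbon links C4 back to C9.

Now read the product, `[H]/N=[C:9]1/C[C:4]1(N)[C:8](C)=[C:6]=[NH:5]`. C9 is bonded to C4, and with the methylene carbon these atoms make a three-membered ring. C9-C4 forms and C6-C9 breaks. C4-C8 drops to a single bond, and C6-C8 rises to a double bond. C6 now hangs outside the small ring, doubly bonded to C8 on one side and to N5 on the other, while C4 keeps its amino group and C8 its methyl group. At the saddle point four of the five labelled atoms form a ring, and one bond that changes lies outside it: C6-N5, which is drawn double on both sides and changes only in its computed order.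

The geometries of the saddle point and of the minima on both sides were optimised at B3LYP-D3(BJ)/def2-SVP; every other level is a single point on those geometries. That leaves several questions open. How high is the barrier at the geometry's own level? What do the other levels give for the same climb? What is the part of the dispersion term? And where does the product lie relative to the reactant?

One convention comes beforehand: unless something else is named, an energy here is an electronic energy at B3LYP-D3(BJ)/def2-SVP in the gas phase, and a barrier is counted from the minimum at the reactant end of the path.

For the barriers, on the geometries optimised at B3LYP-D3(BJ)/def2-SVP, the saddle point's and those of the minima on both sides, the barrier in electronic energy above the minimum at the reactant end of the path in the gas phase comes to 90.4 kcal/mol at B3LYP-D3(BJ)/def2-SVP, 89.9 kcal/mol at B3LYP/def2-SVP, 90.1 kcal/mol at M06-2X/def2-TZVP and 91.5 kcal/mol at ωB97M-V/def2-TZVP.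

The reaction energies deserve a paragraph of their own. The geometry's own level yields a reaction energy in electronic energy between the minima at the two ends of the path at B3LYP-D3(BJ)/def2-SVP in the gas phase that comes to 65.1 kcal/mol. With the dispersion term left out, one obtains a reaction energy in electronic energy between the minima at the two ends of the path at B3LYP/def2-SVP//B3LYP-D3(BJ)/def2-SVP in the gas phase that comes to 64.1 kcal/mol. The next level in the series has a reaction energy in electronic energy between the minima at the two ends of the path at M06-2X/def2-TZVP//B3LYP-D3(BJ)/def2-SVP in the gas phase that comes to 59.3 kcal/mol. The remaining one has a reaction energy in electronic energy between the minima at the two ends of the path at ωB97M-V/def2-TZVP//B3LYP-D3(BJ)/def2-SVP in the gas phase that comes to 61.7 kcal/mol.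

Now the shifts of the barrier, in the same order of levels. As for dispersion, at B3LYP-D3(BJ)/def2-SVP, in electronic energy, the D3(BJ) dispersion term moves the barrier, counted from the minimum at the reactant end of the path, by 0.5 kcal/mol, which counts as about the same. Then, set against B3LYP-D3(BJ)/def2-SVP, M06-2X/def2-TZVP//B3LYP-D3(BJ)/def2-SVP moves the barrier, counted from the minimum at the reactant end of the path, by 0.3 kcal/mol, which counts as about the same, both in electronic energy in the gas phase. Finally, set against B3LYP-D3(BJ)/def2-SVP, ωB97M-V/def2-TZVP//B3LYP-D3(BJ)/def2-SVP raises the barrier, counted from the minimum at the reactant end of the path, by 1.1 kcal/mol, both in electronic energy in the gas phase.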